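`Cl[C:3]([CH:2]=[CH2:6])=[CH2:1].C[N:8](C)/[CH:10]=[CH:9]/C=O`

The four-carbon chain C1, C3, C2, C6 of `Cl[C:3]([CH:2]=[CH2:6])=[CH2:1]` has two double bonds; the chlorine atom sits on C3, next to the methylene end C1. In `C[N:8](C)/[CH:10]=[CH:9]/C=O` the double bond C9-C10 carries the dimethylamino nitrogen N8 on C10 and the aldehyde group on C9.

Which bonds must change to reach `C[N:8](C)[C@H:10]1[CH2:1][C:3](Cl)=[CH:2][CH2:6][C@@H:9]1C=O`? C6-C9 forms and C1-C10 forms. C6-C2, C3-C1 and C9-C10 each drop to a single bond, and C2-C3 rises to a double bond. The product as drawn holds a six-membered ring, with the amino and aldehyde groups on neighbouring ring carbons.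

What shape does the saddle point have? Six of the seven labelled atoms form a ring there; N8 stands outside it, and the arrangement is endo, with the chain s-cis. The geometries were optimised at B3LYP-D3(BJ)/def2-SVP in the gas phase.

How high is the barrier? For what comes next, energies are given in electronic energy at B3LYP-D3(BJ)/def2-SVP in the gas phase, unless something else is named, and a barrier is counted from the separated molecules. The optimised structures yield a barrier in electronic energy above the separated molecules at B3LYP-D3(BJ)/def2-SVP in the gas phase that comes to 20.5 kcal/mol.

What do the other levels give as single points? Without the dispersion term and in the same basis set, the result is a barrier in electronic energy above the separated molecules at B3LYP/def2-SVP//B3LYP-D3(BJ)/def2-SVP in the gas phase that comes to 32.2 kcal/mol. With the other double-zeta basis, the calculation finds a barrier in electronic energy above the separated molecules at B3LYP/6-31G(d)//B3LYP-D3(BJ)/def2-SVP in the gas phase that comes to 31.0 kcal/mol. With the dispersion term kept, the triple-zeta single point has a barrier in electronic energy above the separated molecules at B3LYP-D3(BJ)/def2-TZVP//B3LYP-D3(BJ)/def2-SVP in the gas phase that comes to 24.3 kcal/mol. Two further levels remain: one returns a barrier in electronic energy above the separated molecules at M06-2X/def2-TZVP//B3LYP-D3(BJ)/def2-SVP in the gas phase that comes to 25.7 kcal/mol, the other a barrier in electronic energy above the separated molecules at PBE0-D3(BJ)/def2-TZVP//B3LYP-D3(BJ)/def2-SVP in the gas phase that comes to 21.2 kcal/mol.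

What energy does ring closure set free? The geometry's own level has a reaction energy in electronic energy between the separate, relaxed molecules of the two sides at B3LYP-D3(BJ)/def2-SVP in the gas phase that comes to -29.4 kcal/mol. The triple-zeta single point has a reaction energy in electronic energy between the separate, relaxed molecules of the two sides at B3LYP-D3(BJ)/def2-TZVP//B3LYP-D3(BJ)/def2-SVP in the gas phase that comes to -23.0 kcal/mol.

What does the dispersion term do to the barrier? Here at B3LYP-D3(BJ)/def2-SVP, in electronic energy, the D3(BJ) dispersion term lowers the barrier, counted from the separated molecules, by 11.7 kcal/mol.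

How large is each shift against the geometry's own level? In electronic energy in the gas phase, the change from B3LYP-D3(BJ)/def2-SVP to B3LYP/6-31G(d)//B3LYP-D3(BJ)/def2-SVP raises the barrier, counted from the separated molecules, by 10.6 kcal/mol. In electronic energy in the gas phase, the change from B3LYP-D3(BJ)/def2-SVP to B3LYP-D3(BJ)/def2-TZVP//B3LYP-D3(BJ)/def2-SVP raises the barrier, counted from the separated molecules, by 3.8 kcal/mol. In electronic energy in the gas phase, the change from B3LYP-D3(BJ)/def2-SVP to M06-2X/def2-TZVP//B3LYP-D3(BJ)/def2-SVP raises the barrier, counted from the separated molecules, by 5.2 kcal/mol. In electronic energy in the gas phase, the change from B3LYP-D3(BJ)/def2-SVP to PBE0-D3(BJ)/def2-TZVP//B3LYP-D3(BJ)/def2-SVP moves the barrier, counted from the separated molecules, by 0.7 kcal/mol, which counts as about the same. Outside that comparison, ωB97M-V/def2-TZVP, which benchmarks usually find more accurate, gives this step a barrier of 26.3 kcal/mol and a reaction energy of -34.0 kcal/mol on the same geometries.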